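`C[C:7](C)([S@@+:3](c1ccc(Cl)cc1)[CH2-:5])[CH3:2]`

Sulfur S3 of the reactant `C[C:7](C)([S@@+:3](c1ccc(Cl)cc1)[CH2-:5])[CH3:2]` has a formal positive charge and three carbon groups on it: a para-chlorophenyl ring, a tert-butyl group joined through its central carbon C7, and a bare methylene carbon C5 with a formal negative charge. C7 has no hydrogen of its own. C2 is one of the three methyl carbons on C7, and H2 is one of the three hydrogens on C2, so H2 sits one carbon further out from S3 than C7 does. The step as a whole is drawn as `C[C:7](C)([S@@+:3](c1ccc(Cl)cc1)[CH2-:5])[CH3:2]>>Clc1ccc([S:3][CH3:5])cc1.C[C:7](C)=[CH2:2]`. The step drawn here, read from left to right, is an alpha',beta elimination of a free sulfonium ylide over five centres, the ylide carbon taking the beta hydrogen, giving an alkene and a sulfide. The left side is one molecule, with its sulfur drawn in a defined configuration. The right side is two molecules: the sulfide `Clc1ccc([S:3][CH3:5])cc1`, which is para-chlorophenyl methyl sulfide, and the alkene `C[C:7](C)=[CH2:2]`, which is isobutene. New on the product side is the H2-C5 bond, and it turns C5 from a methylene carbon into a methyl carbon. Gone are the H2-C2 bond and the C7-S3 bond. C2-C7 rises to a double bond, with C2 as the methylene end of the alkene. The positive charge on S3 and the negative charge on C5 are absent from the product side, where both molecules are drawn neutral. The two reaction energies told here are taken between the separate, relaxed molecules of the two sides, as the product side's energy less the reactant side's; the geometries, the harmonic frequencies and the energies all come from one level, B3LYP-D3(BJ)/def2-SVP in the gas phase; the class is one in which one molecule becomes two; free energies are for ideal gases at 298.15 K, each species at 1 atm; the entropy term of a correction is minus that temperature times the change of entropy, so a loss of entropy gives it a plus sign. The electronic reaction energy of this step, -32.9 kcal/mol, becomes -46.5 kcal/mol in free energy: the correction amounts to -13.6 kcal/mol. One molecule ends as two, so vibration has turned into free motion: the entropy term alone comes to -12.9 kcal/mol; beside the entropy term stands -0.7 kcal/mol of zero-point energy and thermal enthalpy. For the 8,900 computed steps of whatever class in which one molecule becomes two, the largest with 27 non-hydrogen atoms, the middle one of the corrections is -15.2 kcal/mol; four in five stay between -17.1 kcal/mol and -13.4 kcal/mol; for a similar step of a class not counted here the rule by the count of molecules says: take 15.2 kcal/mol off its electronic reaction energy; margin 1.9 kcal/mol. That margin comes from the steps counted, most of which lose a small molecule, and does not hold for every class: many steps that split a molecule take off about 18 kcal/mol. Counting this class alone, 62 steps give a median correction of -13.0 kcal/mol, four in five between -13.9 kcal/mol and -12.0 kcal/mol; this step's own correction lies inside that range. The class's rule gives a further step's reaction energy in free energy as its electronic reaction energy less 13.0 kcal/mol, and its margin is 1.0 kcal/mol, and at least four in five of the counted corrections lie that near the median; both margins are on the correction between the two kinds of energy, neither on the level's own error. Worked on this step, the rule by the count of molecules gives -48.1 kcal/mol; the calculation has -46.5 kcal/mol; the two lie 1.6 kcal/mol apart, inside the count's margin of 1.9 kcal/mol. The class's rule, worked likewise: -32.9 kcal/mol less 13.0 kcal/mol gives -45.9 kcal/mol, and that lies 0.6 kcal/mol from the computed -46.5 kcal/mol, inside the class's margin of 1.0 kcal/mol; on this step the class's rule is the closer of the two.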